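Bonds to make in `[C@H]1(n2c(c(C(N)=O)nc2)[C:3]#[CH:7])[C@H](O)[C@@H]([C@@H](CO)S1)O.c1(OC)ccc(cc1)[N:4]=[N+:1]=[N-:5]>>[C@H]1([C@@H](CO)S[C@H]([C@@H]1O)n1cnc(C(N)=O)c1-[c:3]1[n:4]([n:1][n:5][cH:7]1)-c1ccc(OC)cc1)O`: C7-N5 and C3-N4. Nothing is drawn as breaking outright, but C7-C3 and N1-N5 belong on the watch list too. Read left to right, the step is a cycloaddition of an azide to a terminal alkyne that gives the 1,5-triazole.

Now the neighbours, read off the drawing. C7 is the alkyne end and carries only hydrogen. C3 is bonded to a carbon of the imidazole ring, and that ring carbon is bonded in turn to the carbon with the amide group and to the nitrogen with the sulfur-containing sugar ring. N4 carries the anisyl ring, with the methoxy group para to it. N5 is the terminal azide nitrogen, with the formal minus charge, and N1 is the central one, with the formal plus charge. In the product, N4 is bonded to C3, C7 to N5, and N1 joins N4 and N5. That new ring has five atoms. OrbMol v2 (a neural network potential) produced energies and structures. The potential was fitted to ωB97M-V/def2-TZVPD. Geometries and energies both carry a correction from a small network trained on like steps at the potential's target DFT level.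

Transition state next: how close are the reacting atoms? The optimised structure shows lengths of 2.05 Å for C7-N5 and 2.21 Å for C3-N4 in the transition structure. One convention to keep straight: GFN2-xTB supplied charges and Wiberg bond orders. Which new bond has come further, and how much of the old multiple bonds is left? The same structure shows a bond order of 0.33 for C7-N5 in the transition structure and a bond order of 0.21 for C3-N4. Alongside stand a bond order of 2.50 for C7-C3 and a bond order of 2.05 for N1-N5. How does the product side compare? There the computation gives a C7-N5 separation of 1.35 Å at the path's product end and C3-N4 measuring 1.36 Å at the path's end.

Energy next: gas-phase electronic energy is meant, counted from the complex of both partners. How high is the step? The computation yields a 26.6 kcal/mol barrier. And where does it finish? The step comes with an energy change of -61.2 kcal/mol from start to end of the path. The barrier starts from one arrangement and conformer of the partners, and a lower one is not ruled out.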